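`CC[C:2](=[O:3])/[C:8](c1ccoc1)=[C:7](/C)[O:6][C:4](C)=O>>CC/[C:2]([O:3][C:4](C)=O)=[C:8](\c1ccoc1)[C:7](C)=[O:6]`

`CCO/[C:8]([C:2](CC)=[O:3])=[C:7](\C)[O:6][C:4](C)=O>>CCO/[C:8](=[C:2](\CC)[O:3][C:4](C)=O)[C:7](C)=[O:6]`

Each of the two reactions drawn here, read from left to right, is a 1,5-shift of an acyl group between the two oxygens of an enol ester of a 1,3-dicarbonyl compound.

The 3-furyl member and the ethoxy member share one frame: a chain O3, C2, C8, C7, O6 in which C2 carries an ethyl group and the carbonyl oxygen O3, C7 carries a methyl group and the ester oxygen O6, and C8 is joined to C7 by a double bond and to C2 by a single bond. Each reactant is a ketone at C2 and an enol ester at C7, with the acetyl carbon C4 bonded to O6. In both reactions the acetyl group passes from O6 to O3: the O3-C4 bond forms and the O6-C4 bond breaks. Along the chain, C2-C8 rises to a double bond, C7-O6 rises to a double bond, O3-C2 drops to a single bond and C8-C7 drops to a single bond. The one group that differs stands on C8. In the 3-furyl member it is a furan ring, bonded through a ring carbon that is not next to the ring oxygen; in the ethoxy member it is an ethoxy group, bonded through its oxygen. C8 is the end of no bond that forms or breaks; it lies two bonds from O3 and two bonds from O6. Each product is an enol ester at C2, with the acetyl group on O3, and a methyl ketone at C7.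

A gap is called only where it is larger than 1.0 kcal/mol; the two barriers have the same kind of zero: the reactant at its lowest located minimum; each structure is optimised at B3LYP-D3(BJ)/def2-SVP, and the harmonic frequencies are computed on it at the same level; all barriers here come from one level, B3LYP-D3(BJ)/def2-SVP, in the gas phase; for the free energies every molecule counts as an ideal gas at 1 atm and 298.15 K.

In electronic energy, the 3-furyl member has a barrier of 12.2 kcal/mol and the ethoxy member one of 14.0 kcal/mol; the gap is 1.8 kcal/mol, and the lower barrier is the 3-furyl member's.

In free energy the barrier is 13.2 kcal/mol for the 3-furyl member and 16.0 kcal/mol for the ethoxy member; the 3-furyl member's is the lower by 2.8 kcal/mol.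

The barriers move by +1.0 kcal/mol for the 3-furyl member and by +2.0 kcal/mol for the ethoxy member between electronic energy and free energy; the gap, the ethoxy member's barrier less the 3-furyl member's, goes from +1.8 kcal/mol to +2.8 kcal/mol: a move of 1.0 kcal/mol.

Across 311 counted pairs of 235 reactions in this class, the same change of the kind of energy moves a barrier by 0.6 kcal/mol in the median and a pair's gap by 0.4 kcal/mol, sizes without sign; eight of ten gaps move by 0.7 kcal/mol or less; among the 175 pairs with a called gap in electronic energy the order is the same in free energy for 148, the other way round for none and too close to call for 27; this pair is one of those counted.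

With a further pair of the class in view, the estimate of the gap in free energy is the gap in electronic energy, to within 0.7 kcal/mol in eight cases of ten; a barrier by itself moves by 0.6 kcal/mol in the median, more than a gap (0.4 kcal/mol) but less than twice as far; the 0.7 kcal/mol comes from the spread of the gaps' moves and says nothing of the error of the harmonic treatment.

The gap of this pair moves by 1.0 kcal/mol, which lies beyond the 0.7 kcal/mol that covers eight cases of ten; the 3-furyl member has the lower barrier in electronic energy and in free energy alike: the order holds.

How often such an estimate holds was counted on some computed cases of the class; for further cases it may hold less often.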